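The two partners can be read directly from their drawn structures. In the diazo compound `CC[C:8](C)=[N+:5]=[N-:6]`, C8 carries an ethyl and a methyl group and is bonded to N5, with N6 at the end of the chain. In the alkyne `[CH:4]#[C:7]SC`, C7 carries a methylthio group, while C4 at the other end of the triple bond carries only a hydrogen. The two alkyne carbons therefore differ, and the diazo unit can add to them in two orientations.

In the substituted carbon at nitrogen path, C8-C4 and N6-C7 form, giving `CC[C@@:8]1(C)[CH:4]=[C:7](SC)[N:6]=[N:5]1`, where the methylthio-bearing carbon is bonded to N6. In the substituted carbon at carbon path, C8-C7 and N6-C4 form, giving `CC[C@@:8]1(C)[N:5]=[N:6][CH:4]=[C:7]1SC`, where the same carbon is bonded to C8. Each product holds a five-membered ring made of C8, N5, N6 and the two alkyne carbons. In either orientation, C8-N5 drops to a single bond and the carbon-carbon triple bond drops to a double bond.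

From the structures alone, a forecaster reached a definite expectation. The forecaster reasoned that the two alkyl groups on C8 should raise the dipole's filled frontier orbital and give it its largest weight on the diazo carbon. The forecaster argued that the lone pair of sulfur would push density toward C4 and leave the alkyne's empty orbital concentrated on C7. The forecaster reasoned that these two orbitals should govern the approach, and that their interaction should join C8 to C7 and N6 to C4. The pairing of C8 with C4 would be a mismatch in polarity. That pairing would also keep the two alkyl groups clear of the thioether. The forecaster judged that this relief would trim the electronic preference without overturning it. The forecaster expected that the substituted carbon at carbon path would have the lower barrier.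

What follows is electronic energy at ωB97M-V/def2-TZVP on geometries from B3LYP-D3(BJ)/def2-SVP in the gas phase wherever nothing else is named, with each barrier counted from the separated molecules. The blind forecast that the substituted carbon at carbon path would have the lower barrier does not hold: the barrier in electronic energy above the separated molecules at ωB97M-V/def2-TZVP//B3LYP-D3(BJ)/def2-SVP in the gas phase on the substituted carbon at nitrogen path, 8.9 kcal/mol, and that on the substituted carbon at carbon path, 9.2 kcal/mol, are about the same.

The two transition states can now be taken in turn. In each, the reacting atoms form a ring of five atoms. Bond orders are Wiberg bond orders in the IAO basis, at B3LYP-D3(BJ)/def2-SVP. Where C8 meets C4 and N6 meets C7, the optimised structure has lengths of 2.20 Å for C8-C4 and 2.47 Å for N6-C7 at the transition state of the substituted carbon at nitrogen path. C8-C4 stands at 29% of its change in bond order, and N6-C7 stands at 17% of its change in bond order.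

The alternative orientation brings C8 to C7 and N6 to C4, and its optimised structure has lengths of 2.35 Å for C8-C7 and 2.27 Å for N6-C4 at the transition state of the substituted carbon at carbon path. C8-C7 stands at 25% of its change in bond order, and N6-C4 stands at 23% of its change in bond order. At the transition state of the substituted carbon at carbon path, C8-C7 and N6-C4 are about equally far along. The transition state is early in both paths.

Now the heights of the two transition states. The barrier in electronic energy above the separated molecules at ωB97M-V/def2-TZVP//B3LYP-D3(BJ)/def2-SVP in the gas phase of the substituted carbon at carbon path and that of the substituted carbon at nitrogen path lie 0.3 kcal/mol apart, which counts as about the same. The substituted carbon at nitrogen path and the substituted carbon at carbon path lie too close to name a winner. Beside this stands a second comparison, in which the barrier in electronic energy above the separated molecules at B3LYP-D3(BJ)/def2-SVP in the gas phase on the substituted carbon at nitrogen path, 5.8 kcal/mol, and that on the substituted carbon at carbon path, 5.7 kcal/mol, are about the same.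

The two ring products remain to be compared. For these isomers, the reaction energy in electronic energy between the separate, relaxed molecules of the two sides at ωB97M-V/def2-TZVP//B3LYP-D3(BJ)/def2-SVP in the gas phase on the substituted carbon at carbon path, -64.3 kcal/mol, is lower than that on the substituted carbon at nitrogen path, -60.4 kcal/mol.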